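For the step `c1csc([C:9]#[N+:4][O-:2])c1.C[C:8](Cl)=[CH2:3]>>C[C@@:8]1(Cl)[O:2][N:4]=[C:9](c2cccs2)[CH2:3]1`, which bonds change, what does the transition state look like, and how high is the barrier?

The drawn structures give the starting point. C9 carries a thiophene ring, attached through the ring carbon next to sulfur, and C9 is triple-bonded to N4. N4 bears the formal positive charge and is bonded to O2, which bears the formal negative charge. In the other molecule, C8 carries a chlorine atom and a methyl group, while C3 is a methylene end, joined to C8 by a double bond. Partner A is `[O-:2][N+:4]#[C:9]c1cccs1`, which bears O2, N4 and C9, and partner B is `[CH2:3]=[C:8](C)Cl`, which bears C3 and C8.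

As drawn, from left to right, this step is a 1,3-dipolar cycloaddition of a nitrile oxide to an alkene.

The product `C[C@:8]1(Cl)[CH2:3][C:9](c2cccs2)=[N:4][O:2]1` is a five-membered ring in which oxygen and nitrogen are neighbours. Two bonds form, C9-C3 and O2-C8. C3-C8 drops to a single bond, and C9-N4 drops to a double bond. Every atom of both molecules ends up in the product, with the chlorine atom and the methyl group on C8 and the thiophene ring on C9.

The calculation locates a transition state with a single imaginary frequency of 419i cm-1, and the reacting atoms there form a ring of five atoms. The two new bonds stand at C9-C3 at 2.18 Å and O2-C8 at 2.43 Å at the transition state. The optimised product has a C9-C3 distance of 1.51 Å at the product end of the path and an O2-C8 distance of 1.41 Å.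

To compare these bonds by their electrons, one convention is needed: by bond order is meant the Wiberg bond order in the IAO basis, by charge the IAO charge, at B3LYP-D3(BJ)/def2-SVP. How far has each new bond come, and do the two form in one stage? The bond order of O2-C8 at the transition state, 0.18, is smaller than that of C9-C3, 0.31. Along the path O2-C8 lags behind C9-C3. The two forming bonds have made 25% of their change in bond order on average at the transition state, and the step has a synchronicity of 0.74 at the transition state. Along the path the bonds change in one stage, and the transition state is early. The bonds of the starting molecules show a C9-N4 bond order of 2.02 at the transition state, a C3-C8 bond order of 1.61 and an O2-N4 bond order of 1.42.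

Which partner gives electrons on the way to this point? Partner B has given up 0.05 e of charge at the transition state, and partner A has taken up 0.05 e of charge at the transition state.

How high is the climb, and where does the step end? For the energies, unless something else is named, barriers are counted from the separated molecules and given in free energy (low modes after Grimme, 1 atm), in the gas phase, at ωB97M-V/def2-TZVP//B3LYP-D3(BJ)/def2-SVP. The calculation gives a barrier of 28.1 kcal/mol in free energy (low modes after Grimme, 1 atm) above the separated molecules at ωB97M-V/def2-TZVP//B3LYP-D3(BJ)/def2-SVP in the gas phase. The step closes with a reaction energy of -36.7 kcal/mol in free energy (low modes after Grimme, 1 atm) between the separate, relaxed molecules of the two sides at ωB97M-V/def2-TZVP//B3LYP-D3(BJ)/def2-SVP in the gas phase.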